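What has to be made and broken in `COC(=O)[N:7]=[N+:9]=[N-:6].COC[C:8]1=[CH:4]CCC1>>COC[C@@:8]12CCC[C@@H:4]1[N:6]=[N:9][N:7]2C(=O)OC`? Reading the two sides, N7-C8 forms and N6-C4 forms. C8-C4 drops to a single bond, and N7-N9 drops to a single bond. The labels say where everything sits: N7 is the azide nitrogen that carries the ester group, N9 is the middle nitrogen and N6 is the terminal one. C8 carries the methoxymethyl group, C4 carries a hydrogen, and both belong to a carbon ring of five atoms. In the product N7 is bound to N9, to C8 and to the ester carbon, while N6 is bound to N9 and to C4. As drawn, from left to right, this step is a 1,3-dipolar cycloaddition of an azide to an alkene. At the saddle point the reacting atoms N7, N9, N6, C4 and C8 form a ring of five atoms.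

What has to be known before a barrier means anything? Which structures it belongs to, and at which level its energy stands. The saddle point and the minima on both sides were optimised at B3LYP-D3(BJ)/def2-SVP in the gas phase, and every other level here is a single point on those structures. Here the level is B3LYP-D3(BJ)/def2-SVP in the gas phase, energies are told in electronic energy and a barrier is measured from the separated molecules, save where something else is named. How far does the barrier shift at B3LYP/def2-SVP? How far at B3LYP-D3(BJ)/def2-TZVP, and how far at PBE0-D3(BJ)/def2-TZVP?

Begin with the level that keeps the basis set. From B3LYP-D3(BJ)/def2-SVP to B3LYP/def2-SVP//B3LYP-D3(BJ)/def2-SVP the barrier, counted from the separated molecules, rises by 9.2 kcal/mol; both barriers are in electronic energy in the gas phase. Now the change of basis set, with the name of the functional kept. From B3LYP-D3(BJ)/def2-SVP to B3LYP-D3(BJ)/def2-TZVP//B3LYP-D3(BJ)/def2-SVP the barrier, counted from the separated molecules, rises by 4.9 kcal/mol; both barriers are in electronic energy in the gas phase. One more level remains, under another functional and with the same basis set as the one before. From B3LYP-D3(BJ)/def2-SVP to PBE0-D3(BJ)/def2-TZVP//B3LYP-D3(BJ)/def2-SVP the barrier, counted from the separated molecules, rises by 5.2 kcal/mol; both barriers are in electronic energy in the gas phase.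

Those are differences, and a sceptic also wants the values they stand between. Keeping the structures of the saddle point and of the minima on both sides as B3LYP-D3(BJ)/def2-SVP gave them, the barrier in electronic energy above the separated molecules in the gas phase is 10.0 kcal/mol at B3LYP-D3(BJ)/def2-SVP, 19.2 kcal/mol at B3LYP/def2-SVP, 14.9 kcal/mol at B3LYP-D3(BJ)/def2-TZVP and 15.2 kcal/mol at PBE0-D3(BJ)/def2-TZVP.

What of the two ends of the path, taken as separate molecules on each side? The starting figure is a reaction energy that comes to -35.9 kcal/mol between the separate, relaxed molecules of the two sides, in electronic energy at B3LYP-D3(BJ)/def2-SVP in the gas phase. Next comes a reaction energy that comes to -27.3 kcal/mol between the separate, relaxed molecules of the two sides, in electronic energy at B3LYP/def2-SVP//B3LYP-D3(BJ)/def2-SVP in the gas phase. The change of basis set brings a reaction energy that comes to -27.5 kcal/mol between the separate, relaxed molecules of the two sides, in electronic energy at B3LYP-D3(BJ)/def2-TZVP//B3LYP-D3(BJ)/def2-SVP in the gas phase. The remaining level gives a reaction energy that comes to -36.1 kcal/mol between the separate, relaxed molecules of the two sides, in electronic energy at PBE0-D3(BJ)/def2-TZVP//B3LYP-D3(BJ)/def2-SVP in the gas phase.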